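The bonds at stake can be read off `C/[N+:6]([CH2-:2])=[CH:8]\[C:9](C)=O.FC(F)C[C:3]#[CH:1]>>C[N:6]1[CH2:2][CH:1]=[C:3](CC(F)F)[C@@H:8]1[C:9](C)=O`: C8-C3 forms and C2-C1 forms. No pair of atoms that is bonded on the left comes apart entirely on the right, and every atom of the two reactants ends up in the one product. The step drawn here, read from left to right, is a 1,3-dipolar cycloaddition of an azomethine ylide to an alkyne.

Which atoms do the joining? In `[CH2-:2]/[N+:6](C)=[CH:8]/[C:9](C)=O` the nitrogen N6 carries a positive formal charge and a methyl group, C2 is a methylene end with a negative formal charge, and C8 bears the acetyl group through C9. In `[CH:1]#[C:3]CC(F)F` the terminal carbon C1 carries a hydrogen, and C3 carries the difluoroethyl group. So C2 meets the hydrogen-bearing end of the triple bond, and C8 meets the end with the side chain. C3-C1, drawn as a triple bond in the alkyne, is drawn as a double bond in `C[C:9](=O)[C@H:8]1[C:3](CC(F)F)=[CH:1][CH2:2][N:6]1C`, where the N6-C8 double bond has become a single bond and a five-membered ring of N6, C2, C1, C3 and C8 has closed.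

The drawing leaves three things open. How high is the barrier, how much does its number depend on the starting point, and how far does it differ from level to level?

Start with the height. The saddle point, which has the acetyl carbonyl group s-cis to the reacting N6-C8 double bond, and the minima on both sides were optimised at B3LYP-D3(BJ)/def2-SVP. Here the level is B3LYP-D3(BJ)/def2-SVP in the gas phase, energies are told in electronic energy and a barrier is measured from the separated molecules, save where something else is named. For the two molecules on their way to the ring, the calculation gives a 0.9 kcal/mol barrier above the separated molecules, in electronic energy at B3LYP-D3(BJ)/def2-SVP in the gas phase. The step as a whole carries a reaction energy of -73.9 kcal/mol between the separate, relaxed molecules of the two sides, in electronic energy at B3LYP-D3(BJ)/def2-SVP in the gas phase.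

What about the starting point? Another count opens with the two molecules already in contact, and there the step faces an 8.7 kcal/mol barrier above the complex of the two partners, in electronic energy at B3LYP-D3(BJ)/def2-SVP in the gas phase. Counted from the complex of the two partners the barrier in electronic energy at B3LYP-D3(BJ)/def2-SVP in the gas phase is 7.8 kcal/mol higher than counted from the separated molecules. Keep basis-set superposition in mind: with a double-zeta basis, partners that sit close use each other's basis functions, so the complex and the saddle point both come out a few kcal/mol too low relative to the separated molecules.

Now the levels. What number does each of the others assign to this saddle point?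

Take PBE0-D3(BJ)/def2-TZVP next. For the saddle point it yields a 2.0 kcal/mol barrier above the separated molecules, in electronic energy at PBE0-D3(BJ)/def2-TZVP//B3LYP-D3(BJ)/def2-SVP in the gas phase. For the two ends of the step it yields a reaction energy of -75.8 kcal/mol between the separate, relaxed molecules of the two sides, in electronic energy at PBE0-D3(BJ)/def2-TZVP//B3LYP-D3(BJ)/def2-SVP in the gas phase. How large is the shift? Set against B3LYP-D3(BJ)/def2-SVP, PBE0-D3(BJ)/def2-TZVP//B3LYP-D3(BJ)/def2-SVP raises the barrier, counted from the separated molecules, by 1.1 kcal/mol; both barriers are in electronic energy in the gas phase.

What remains is ωB97X-D/def2-SVP. Here the saddle point comes out with a 2.6 kcal/mol barrier above the separated molecules, in electronic energy at ωB97X-D/def2-SVP//B3LYP-D3(BJ)/def2-SVP in the gas phase. The two ends of the step come out with a reaction energy of -83.4 kcal/mol between the separate, relaxed molecules of the two sides, in electronic energy at ωB97X-D/def2-SVP//B3LYP-D3(BJ)/def2-SVP in the gas phase. And the shift for this level? Set against B3LYP-D3(BJ)/def2-SVP, ωB97X-D/def2-SVP//B3LYP-D3(BJ)/def2-SVP raises the barrier, counted from the separated molecules, by 1.7 kcal/mol; both barriers are in electronic energy in the gas phase.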